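How far apart do the two calculations put the barrier of this step, and what do I allow for on a next step of its kind?

Let us read the groups off the drawing, starting from the whole reaction: `CC(C)(O)C[CH2:2][C:6]#[N:3]>>CC(C)(O)C[CH2:2][N+:3]#[C-:6]`. What changes in this step is this: a carbon-nitrogen bond forms and a carbon-carbon bond breaks; the class of this step holds steps that start from one molecule, taken from two public data sets and computed anew, that share one pattern of such changes with it. For the class it counts which bonds change and which of them share an atom, nothing else in the molecule; no member has more than 10 non-hydrogen atoms.

The reactant `CC(C)(O)C[CH2:2][C:6]#[N:3]` is an open chain with no ring in it. At one end stands a cyano group, with C6 as its carbon and N3 as its nitrogen, joined by a triple bond. C6 bears C2 and N3 and nothing else, and N3 is the terminal atom, bonded to C6 alone. C2 is a methylene carbon with two hydrogens. Its other neighbour is a second methylene group, and that one is attached to a carbon bearing a hydroxyl group and two methyl groups. The hydroxyl oxygen lies three bonds from C2. No atom of the reacting set carries a formal charge in the reactant.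

Between the two structures, C2-C6 breaks and C2-N3 forms. The product `[C-:6]#[N+:3][CH2:2]CC(C)(C)O` has C2-N3 as its new bond: N3 now stands between C2 and C6 and bears a formal positive charge, and C6 is now the terminal atom, bonded to N3 alone, with a formal negative charge.

On geometries from B3LYP-D3(BJ)/def2-SVP throughout: electronic energies in the gas phase, with barriers from the minimum at the reactant end of the path. 63.5 kcal/mol at B3LYP-D3(BJ)/def2-SVP, 58.5 kcal/mol at ωB97M-V/def2-TZVP: this step's barrier moves by -5.0 kcal/mol between the two. That move has a median of -1.9 kcal/mol in its class (297 steps computed alike) and runs from -5.2 kcal/mol to +5.7 kcal/mol in eight of ten: this step lies inside that span. The class moves by -1.9 kcal/mol in the median, by less than its allowance; on a single step the median may help or not; the barrier at ωB97M-V/def2-TZVP of a next step computed alike is estimated by its barrier at B3LYP-D3(BJ)/def2-SVP with the class's median added, give or take 7.6 kcal/mol: it held in eight of ten or more of these steps. If nothing is added, this step's barrier at B3LYP-D3(BJ)/def2-SVP is 5.0 kcal/mol off the one at ωB97M-V/def2-TZVP; once the median is added the distance is 3.1 kcal/mol (the sum: 61.6 kcal/mol): within the allowance. The 297 steps counted include this step.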